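`C[S@@:3](=[O:5])[S:4][CH:7](C1CC1)C1CC1`

Start with the bonds that have to be made and broken, H7-O5, H7-C7 and S4-S3, and with the reaction as drawn: `C[S@@:3](=[O:5])[S:4][CH:7](C1CC1)C1CC1>>C[S:3][OH:5].C1CC1[C:7](C1CC1)=[S:4]`. As drawn, from left to right, this step is a syn elimination of a thiosulfinate over five centres, giving a thiocarbonyl compound and a sulfenic acid.

The left side is one molecule, `C[S@@:3](=[O:5])[S:4][CH:7](C1CC1)C1CC1`. Its sulfur S3 carries a methyl group, a double bond to the oxygen O5 and a single bond to the second sulfur S4. S4 is joined to the carbon C7, and C7 carries H7 and two cyclopropyl groups, each a three-membered carbon ring. S3 is drawn with a defined configuration. The right side holds two separate molecules. One is `C[S:3][OH:5]`, the sulfenic acid, built around S3 and O5, with no configuration marked at S3. The other is `[S:4]=[C:7](C1CC1)C1CC1`, the thiocarbonyl compound, built around C7 and S4.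

The new bond is H7-O5: H7 passes from C7 to O5, and H7-C7 breaks. S4-S3 breaks too, and with that bond gone the two product molecules stand apart. S3-O5 drops to a single bond. C7-S4 rises to a double bond.

Reaction energies are differences between the separate, relaxed molecules of the two sides; the two levels differ in how the energy is computed, not in the structures: the geometries are those of B3LYP-D3(BJ)/def2-SVP; all energies are electronic energies in the gas phase. The reaction energy of this step is -3.4 kcal/mol at B3LYP/def2-SVP, 3.9 kcal/mol at B3LYP-D3(BJ)/def2-SVP, a shift of +7.3 kcal/mol; the two levels give the reaction energy opposite signs. Among the 96 steps counted for this class, the shift has a median of +7.7 kcal/mol, eight of ten from +6.2 kcal/mol to +8.9 kcal/mol; this step, one of those counted, lies inside that span. Given a further step of the class, its reaction energy at B3LYP/def2-SVP plus 7.7 kcal/mol stands for the one at B3LYP-D3(BJ)/def2-SVP; 1.5 kcal/mol is the margin (how far that span reaches from its median); the margin is on the shift between the two levels alone, not on how accurate either level is. Applied to this step, the rule turns -3.4 kcal/mol into 4.3 kcal/mol (plus 7.7 kcal/mol); at B3LYP-D3(BJ)/def2-SVP the calculation gives 3.9 kcal/mol; the difference, 0.4 kcal/mol, is inside the margin; if the 7.7 kcal/mol is left out, the gap comes to 7.3 kcal/mol. A basis as small as def2-SVP describes oxidised sulfur poorly. B3LYP-D3(BJ)/def2-SVP puts this step's reaction energy too low: on the same geometries ωB97M-V/def2-TZVP gives +11.0 kcal/mol.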